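Which groups sit on the reacting atoms? The step as drawn is `FC(F)(F)[C:3]#[N+:8][O-:2].C/[CH:1]=[N:4]/c1ccccc1>>C[C@@H:1]1[O:2][N:8]=[C:3](C(F)(F)F)[N:4]1c1ccccc1`.

The step drawn here, read from left to right, is a 1,3-dipolar cycloaddition of a nitrile oxide to an imine.

What does the nitrile oxide carry? In `[O-:2][N+:8]#[C:3]C(F)(F)F` a trifluoromethyl group stands on C3, and C3 is joined by a triple bond to N8. N8 bears a formal positive charge and is bonded to O2, which bears a formal negative charge and has no other neighbour. The chain C3, N8, O2 therefore offers two ends for new bonds: C3 and O2.

What does the imine carry? In `C/[CH:1]=[N:4]/c1ccccc1` C1 bears a methyl group and one hydrogen and is joined by a double bond to N4. N4 bears a phenyl group. The two reacting atoms of this molecule are C1 and N4.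

Which atoms become joined? Two bonds form. C3-N4 links the carbon end of the nitrile oxide to the nitrogen of the imine, and O2-C1 links the oxygen end to the carbon of the imine. At the saddle point the reacting atoms form a ring of five atoms.

Which existing bonds change as drawn? N4-C1 drops to a single bond. C3-N8, triple in the nitrile oxide, is a double bond in the product. O2-N8 is drawn as a single bond on both sides of the arrow.

What is new in `C[C@@H:1]1[O:2][N:8]=[C:3](C(F)(F)F)[N:4]1c1ccccc1`? It holds a ring of five atoms. C1 is now a stereocentre, bearing its methyl group and one hydrogen between O2 and N4. N4 is bonded to three carbons, and the formal charges of the nitrile oxide are gone.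

Electronic energies in the gas phase, barriers from the separated molecules; both levels on geometries from B3LYP-D3(BJ)/def2-SVP. This step's barrier is 8.5 kcal/mol at M06-2X/def2-TZVP and 6.8 kcal/mol at ωB97M-V/def2-TZVP: it moves by -1.7 kcal/mol. Over 50 steps of the class, computed alike, that change has a median of -2.6 kcal/mol; its middle eight tenths run from -3.4 kcal/mol to -1.6 kcal/mol: this step lies inside that span. What to allow for on a next step of this class computed alike: 1.0 kcal/mol around the barrier at M06-2X/def2-TZVP with the class's median added, as in eight of ten or more of these steps. This step's own sum, 5.9 kcal/mol, misses its barrier at ωB97M-V/def2-TZVP by 0.9 kcal/mol: within the allowance; with nothing added the two barriers lie 1.7 kcal/mol apart; this step is itself among the 50 steps counted.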